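You asked what the gold does as the ring forms, and the answer begins with the drawing: `[Au+:1]<-1(<-[C:5](C)#[C:4]1c1cc(ccc1[NH2:3])NC(=O)/C=C/c1ccncc1)<-[C:2]1N(c2c(C)cccc2C)C=CN1c1c(cccc1C)C>>[Au:1]([C:4]1=[C:5]([NH2+:3]c2ccc(NC(=O)/C=C/c3ccncc3)cc21)C)<-[C:2]1N(c2c(cccc2C)C)C=CN1c1c(C)cccc1C`

Coordinates and energies rest on OrbMol v2, which is a neural network potential.

Start at the far end of the structure, at the pyridine ring. An alkene joins that ring to the carbonyl carbon of an amide, and the amide nitrogen sits on a benzene ring. Across that ring from the amide nitrogen stands the amino group, N3. On the ring carbon beside the one bearing N3 sits C4, an alkyne carbon whose partner, C5, carries a methyl group. Walk on from the alkyne and you reach Au1, which holds C4 and C5 side-on. The ligands of Au1 at the start include a dixylyl imidazolylidene carbene.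

Now compare the end of the step. A new ring contains N3, C5, C4 and the benzene carbons that bore N3 and C4, and Au1 sits on C4 of that ring. As the drawing has it, C5-N3 forms, and Au1-C5 breaks. The step is the closure of a five-membered ring by a neighbouring heteroatom on a gold-bound alkyne.

The drawing leaves several questions open. How far along is each of those bonds when the energy peaks? What happens to the hold of Au1 on C4, and to the alkyne itself? Does the carbene carbon feel any of this? Does the step run downhill?

Take the bond to N3 first. C5-N3 passes from 2.31 Å at the top of the barrier to 1.52 Å in the final form. The gold departs from C5 alongside it. Au1-C5 passes from 2.25 Å through 2.78 Å at the top of the barrier to 3.09 Å. Now look at C4, which stays on the metal. Au1-C4 runs from 2.26 Å in the starting form to 2.08 Å at the top of the barrier and to 2.04 Å in the final form. Next comes the alkyne unit. At the top of the barrier C4-C5 reads 1.26 Å; it is 1.23 Å in the starting form and 1.33 Å in the final form. The angle Au1-C4-C5 goes from 74° in the starting form to 110° at the top of the barrier and to 132° in the final form. That leaves C2. Au1-C2 goes from 2.02 Å in the starting form to 2.03 Å at the top of the barrier and to 2.04 Å in the final form. The angle C2-Au1-C4 moves from 171° at the top of the barrier to 174° in the final form.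

OrbMol v2 imitates ωB97M-V/def2-TZVPD, and a small network taught at this level on similar steps corrected its electronic energies. The complex carries a single positive charge overall, with no counterion. Barriers count from the starting form, in gas-phase electronic energy, unless noted. This step has a barrier of 16.1 kcal/mol in electronic energy. The path began from a single starting conformer. The final form faces a barrier that comes to 19.3 kcal/mol in electronic energy for the way back. The second minimum sits 3.2 kcal/mol below the first in electronic energy. Thermal terms come from the potential without the correction. The climb then comes to 16.6 kcal/mol as the free energy of activation at 298 K and one atmosphere (Grimme's treatment of low modes). In free energy at 298 K the end lies at 1.1 kcal/mol against the start. Zero-point energy is left out of the electronic energies. This is one step of the cycle, from a complex taken as formed.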